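`C[N:8]=[N+:3]=[N-:7].CS(=O)(=O)[C:6]#[N:4]`

Which bonds must you make between N8, N7, C6 and N4 in `C[N:8]=[N+:3]=[N-:7].CS(=O)(=O)[C:6]#[N:4]>>CS(=O)(=O)[c:6]1[n:8](C)[n:3][n:7][n:4]1`? The step drawn here, read from left to right, is a 1,3-dipolar cycloaddition of an organic azide to a cyano group. Two bonds form: N8-C6 and N7-N4. What is the first molecule? It is methyl azide, a chain of three nitrogens, N8, N3 and N7, with the methyl group on N8, a formal positive charge on the middle atom N3 and a formal negative charge on the terminal atom N7. And the second? It is methanesulfonyl cyanide, in which C6 is bonded to the sulfur of the methanesulfonyl group and triple-bonded to N4. What do you get? The product is a tetrazole, a five-membered ring of one carbon and four nitrogens, running C6, N8, N3, N7, N4 and back to C6, and it carries no formal charge. Where do the substituents stand? The methyl group on N8 and the methanesulfonyl group on C6 stand on neighbouring ring atoms. What becomes of C6-N4? The triple bond of the cyano group is a ring bond in the product. Every structure stays as optimised in the gas phase; a solvent model changes the energy alone; the level is B3LYP-D3(BJ)/def2-SVP throughout, and the kind of energy is electronic; as its zero a barrier has the separated molecules. This step's barrier is 7.9 kcal/mol in a conductor-like polarizable continuum model of acetonitrile and 5.9 kcal/mol in the SMD (solvation model based on density) continuum model of acetonitrile: the change of model shifts the barrier by -2.0 kcal/mol. In the class as counted, 31 steps, the same change of model shifts the barrier by -1.6 kcal/mol in the median, and by -1.9 kcal/mol to -1.2 kcal/mol in eight of ten; this step belongs to those counted and lies below that span. With a further step of the class in view, to get the barrier in the SMD model of acetonitrile, take 1.6 kcal/mol off the one in the conductor-like model of acetonitrile; the margin on that is 0.4 kcal/mol, the span's greatest distance from the median; such a margin leaves each model's own error aside. Carried out on this step, the rule gives 7.9 kcal/mol less 1.6 kcal/mol, that is 6.3 kcal/mol, and the calculation in the SMD model of acetonitrile has 5.9 kcal/mol; the gap, 0.4 kcal/mol, lies inside the margin; had nothing been taken off, 2.0 kcal/mol would lie between the two; the margin goes by the span's longer side, so a step past the end that lies nearer the median may still be inside it. On the same geometries the more reliable ωB97M-V/def2-TZVP puts this step's gas-phase barrier 7.9 kcal/mol higher than B3LYP-D3(BJ)/def2-SVP does.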